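Student: How close can somebody come to this saddle point who has seen only the drawn structures?

Let us begin with what the forecaster could see, and what not. It had the two reactants, `C[C:1](C)=[CH2:5]` and `N#[C:4][NH:3]O`, and the single product `C[C:1](C)([CH2:5][C:4]#N)[NH:3]O`. It had the list of bonds that change, and it was told which method and medium were meant. It had no energy, no distance and no bond order from any calculation.

What anyone reads off the drawings is this. C1 carries two methyl groups and is doubly bonded to the methylene carbon C5. N3 carries a hydroxyl group and a hydrogen and is bonded to the cyano carbon C4. In the product C1 bears N3, and C5 bears the cyano group. So C1-N3 forms, C5-C4 forms, and N3-C4 breaks. The four reacting atoms make a ring of four at the transition state.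

Now the reasoning. The forecaster pictured an uncatalysed four-centre addition, and it reasoned that such a step should be electronically disfavoured and costly. It thought that a build-up of positive charge on C1 beside a partly detached cyano group would ease the climb, but it judged that this would not make the step easy. The forecaster assumed that N3-C4 in the reactant would be strengthened by the neighbouring lone pair and nitrile. It reasoned that this bond should therefore be stretched a good deal before the two new bonds could pay for it. The forecaster concluded that the transition state would be late, and it expected C1-N3 to stand there at the distance of a well-formed partial bond.

Next, the geometry that the calculation gives. The saddle point shows C5-C4 at 1.69 Å and C1-N3 at 2.18 Å and N3-C4 at 1.49 Å at the transition state. To ask how far each bond has changed we need a measure: by bond order is meant the Wiberg bond order in the IAO basis, by charge the IAO charge, at B3LYP-D3(BJ)/def2-SVP on the data set's geometries. On the new carbon-carbon bond, C5-C4 stands at 65% of its change in bond order at the transition state. On the new carbon-nitrogen bond, C1-N3 stands at 34% of its change in bond order. On the bond that breaks, N3-C4 stands at 27% of its change in bond order. For the three at once, on average the three forming and breaking bonds stand at 42% of their change in bond order. The calculation also gives a synchronicity of 0.72 at the transition state. Comparing the two new bonds, at the transition state, C1-N3 is less advanced than C5-C4. The charges there show C1 with a charge of 0.17 e at the transition state and C5 with a charge of -0.33 e.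

Now the energies, and a word on convention: unless something else is named, an energy here is an electronic energy at B3LYP-D3/TZVP in the gas phase, and a barrier is counted from the separate reactants, each as the data set optimised it on its own. The RGD1 data set reports no path followed from this saddle point at a DFT level; it assigned the saddle point to this reaction with a trained classifier; the energies, at B3LYP-D3/TZVP, are the set's own, and the bond orders and charges are ours, at B3LYP-D3(BJ)/def2-SVP on the set's geometries. For the forward direction the calculation gives a barrier in electronic energy at B3LYP-D3/TZVP in the gas phase (above the separate reactants, each as the data set optimised it on its own) that comes to 40.3 kcal/mol. Between the two sides it gives a -31.8 kcal/mol reaction energy in electronic energy at B3LYP-D3/TZVP in the gas phase (between the molecules of the two sides, each as the data set optimised it on its own). For the way back it gives a 72.1 kcal/mol reverse barrier in electronic energy at B3LYP-D3/TZVP in the gas phase (above the product as the data set optimised it on its own).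

That leaves the verdicts, item by item. On the barrier: the blind forecast of 48.0 kcal/mol for the barrier in electronic energy at B3LYP-D3/TZVP in the gas phase (above the separate reactants, each as the data set optimised it on its own) came out 7.7 kcal/mol too high. On the new bond to nitrogen: the blind forecast of 2.00 Å for C1-N3 at the transition state came out 0.18 Å too short. On the breaking bond: the forecast of 1.88 Å for N3-C4 came out 0.39 Å too long. On the place of the saddle point between the two sides: the blind forecast that the transition state would be late does not hold: this is a central transition state.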